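Which bonds does this step make and lose, and between which labelled atoms: `C[N+:4](C)([O-:8])[CH2:6][C:7]#[C:5]c1cccc(Cl)c1>>C[N:4](C)[O:8][C:5](c1cccc(Cl)c1)=[C:7]=[CH2:6]`? As drawn, from left to right, this step is a [2,3] shift of propargylamine N-oxides to O-allenyl hydroxylamines. N4 carries two methyl groups, the oxygen O8 and the methylene carbon C6, and it bears a formal positive charge. O8, bonded to N4 alone, bears a formal negative charge. C6 links N4 to C7. C7 is triple-bonded to C5, and it carries nothing beyond C6 and C5. C5 bears a phenyl ring with a chlorine at the meta position. The reactant has its two opposite formal charges on neighbouring atoms of one neutral molecule. The product has no formal charges. In it, N4 is a neutral nitrogen bonded to two methyl groups and to O8, and O8 bridges N4 and C5. C5 keeps the chlorophenyl ring and stands at one end of an allene chain of three carbons, with C7 in the middle and C6 as the terminal methylene group. The new bond is C5-O8, which forms. C6-N4 breaks. C7-C6, single in the reactant, rises to a double bond. C5-C7, triple in the reactant, is drawn double in the product. A reaction energy is the difference between the reactant and the product, each at its lowest located minimum; the comparison is of electronic energies in the gas phase; the geometries come from B3LYP-D3(BJ)/def2-SVP and stay the same at both levels. The reaction energy of this step is -20.3 kcal/mol at B3LYP/def2-SVP, -19.8 kcal/mol at B3LYP-D3(BJ)/def2-SVP; the shift is +0.5 kcal/mol. Over 36 counted steps of this class, the shift has a median of +2.6 kcal/mol, eight of ten from +0.5 kcal/mol to +3.1 kcal/mol; this step, one of those counted, lies at the lower end of that span. Given a further step of the class, its reaction energy at B3LYP/def2-SVP plus 2.6 kcal/mol stands for the one at B3LYP-D3(BJ)/def2-SVP, with a margin of 2.1 kcal/mol, that span's farthest reach from its median; such a margin covers the move from one level to the other and says nothing of the error left at the second; a margin of more than half the median (2.1 kcal/mol on 2.6 kcal/mol) leaves the sign of the shift settled in eight cases of ten and its size open between +0.5 kcal/mol and +3.1 kcal/mol: what carries over is which way, not how far. On this step: -20.3 kcal/mol plus 2.6 kcal/mol gives -17.7 kcal/mol; the calculation at B3LYP-D3(BJ)/def2-SVP has -19.8 kcal/mol; the two values lie 2.1 kcal/mol apart, inside the margin; if the 2.6 kcal/mol is left out, the gap comes to 0.5 kcal/mol, which is less: this step fares better without the rule. For steps of this kind the more reliable ωB97M-V/def2-TZVP puts the reaction energy about 6 kcal/mol higher than B3LYP-D3(BJ)/def2-SVP does, which would make it about -14 kcal/mol for this step.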